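`C1CC[S:9]CC1.C[CH2:6][Br:5]`

Let us begin with what sits on the reacting atoms. S9 carries two ring methylene groups and has nothing else bonded to it. C6 is a methylene carbon, with a methyl group on one bond and Br5 on another. The ring of `C1CCSCC1` has six atoms, five of them carbon. Here is the step as we draw it on the board: `C1CC[S:9]CC1.C[CH2:6][Br:5]>>C[CH2:6][S+:9]1CCCCC1.[Br-:5]`. Reading from left to right, S9-C6 forms and C6-Br5 breaks. On the right we have a positive formal charge on S9 and a free bromide anion, while both partners on the left are neutral. As drawn, from left to right, this step is a bimolecular alkylation of a sulfide by an alkyl halide to a sulfonium salt.

Before we look at any numbers, let us say what one would expect from these structures. The forecaster pictured S9 attacking C6 from the side opposite Br5. The forecaster reasoned that bromide should be a good leaving group, and it judged that this should keep the barrier in check. The forecaster argued that one bond should form while the other breaks through a single transition state, and it concluded that the path should run in one stage. The forecaster reasoned that a neutral nucleophile making charge should give a product-like transition state, and it concluded that this transition state should be late. The forecaster thought that the two bond changes should be coupled, and it expected them to go together.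

Now we go along the path from the reactant end. Unless something else is named, an energy here is an electronic energy at B3LYP-D3(BJ)/ma-def2-SVP (with p functions on hydrogen) in a conductor-like polarizable continuum model of acetonitrile, and a barrier is counted from the complex of the two partners; the geometries were optimised in that medium too. By bond order is meant the Wiberg bond order in the IAO basis, by charge the IAO charge.

Where does the transition state lie? The transition state comes at 47% of the stretch of the path in which the bonds change. Let us look at the atoms around C6: 47% into the stretch of the path in which the bonds change, the electronic energy at B3LYP-D3(BJ)/ma-def2-SVP (with p functions on hydrogen) in a conductor-like polarizable continuum model of acetonitrile stands at 14.7 kcal/mol above the complex of the two partners; S9-C6 is 2.52 Å long (bond order 0.37), C6-Br5 is 2.55 Å long (0.44). The blind forecast that the transition state would be late does not hold: the two forming and breaking bonds have made 46% of their change in bond order at the transition state, on average: by that measure (under 40% early, over 60% late) it is central; where it lies on the way, in per cent of the stretch, is another measure.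

How high is the climb? In the calculation it comes out as a 20.4 kcal/mol barrier in electronic energy above the complex of the two partners at ωB97M-V/def2-TZVP//B3LYP-D3(BJ)/ma-def2-SVP (with p functions on hydrogen) in a conductor-like polarizable continuum model of acetonitrile. Beside that figure we write a 14.7 kcal/mol barrier in electronic energy above the complex of the two partners at B3LYP-D3(BJ)/ma-def2-SVP (with p functions on hydrogen) in a conductor-like polarizable continuum model of acetonitrile. The blind forecast of 20.0 kcal/mol for the barrier in electronic energy above the complex of the two partners at B3LYP-D3(BJ)/ma-def2-SVP (with p functions on hydrogen) in a conductor-like polarizable continuum model of acetonitrile came out 5.3 kcal/mol too high.

And what shape does the path take? The blind forecast that the path would run in one stage holds: the path has a single stage.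

Do the two bonds change together, or one after the other? The forecast that the two bonds would change together along the path has the numbers leaning against it: the bond orders at the transition state put the breaking of C6-Br5 ahead of the forming of S9-C6, though not by enough on every measure for a firm call.

Then we look again at S9-C6 and C6-Br5: 96% into the stretch of the path in which the bonds change, the electronic energy at B3LYP-D3(BJ)/ma-def2-SVP (with p functions on hydrogen) in a conductor-like polarizable continuum model of acetonitrile stands at 0.3 kcal/mol above the complex of the two partners; S9-C6 is 1.99 Å long (bond order 0.88), C6-Br5 is 3.00 Å long (0.05). At 96% of that stretch the path is not yet at its end: the energy there lies 13.7 kcal/mol above the minimum at the product end of the path. The calculation closes with a reaction energy in electronic energy between the minima at the two ends of the path at B3LYP-D3(BJ)/ma-def2-SVP (with p functions on hydrogen) in a conductor-like polarizable continuum model of acetonitrile that comes to -13.4 kcal/mol.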